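`CCOc1cc[c:4]([O:2]/[C:8](C(F)(F)F)=[N:9]/C)cc1>>CCOc1cc[c:4]([N:9](C)[C:8](C(F)(F)F)=[O:2])cc1`

`C/[N:9]=[C:8](\C(F)(F)F)[O:2][c:4]1ccc([N+](=O)[O-])cc1>>C[N:9]([C:8](C(F)(F)F)=[O:2])[c:4]1ccc([N+](=O)[O-])cc1`

The pair shown is made of two reactions of a single class: from left to right as drawn, a Chapman rearrangement each time.

One group separates the two reactions: where the ethoxy member has an ethoxy group on its benzene ring, the nitro member has a nitro group at the same ring position. Each reaction has one molecule on the left-hand side and one on the right-hand side, and the two sides hold the same atoms. On the left-hand side, ring carbon C4 is bonded to oxygen O2, and O2 is bonded to C8. C8 carries a trifluoromethyl group and is double-bonded to N9, which bears a methyl group. On the right-hand side stands an amide: N9 is bonded to the ring at C4 and to C8, and O2 is the carbonyl oxygen on C8. In both reactions the right-hand side has the new bond C4-N9, and C4-O2 is lost. O2-C8 rises to a double bond, and C8-N9 drops to a single bond. The changed group stands on no atom whose bonds change, and on no neighbour of one. On both sides of each reaction it is further off, on the ring carbon para to C4, three ring bonds from that atom. The ethoxy group is attached there through its oxygen, the nitro group through its nitrogen.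

The four numbers rest on the structures optimised in the gas phase; reaction energies are ranked with their signs, the more negative being the lower, and not ranked at 1.0 kcal/mol or less apart; for both members the reaction energy is taken between the reactant and the product, each at its lowest located minimum, right-hand side less left-hand side; what is compared throughout is the electronic reaction energy at B3LYP-D3(BJ)/def2-SVP. For the reaction energy in the gas phase the calculation returns -22.8 kcal/mol for the ethoxy member and -19.8 kcal/mol for the nitro member; the two differ by 3.0 kcal/mol, with the ethoxy member the lower. The ethoxy member has a reaction energy of -24.4 kcal/mol in a conductor-like polarizable continuum model of toluene, the nitro member one of -21.5 kcal/mol; the ethoxy member's reaction energy is the lower of the two, by 2.9 kcal/mol. On paper, the nitro member's reaction forwards and the ethoxy member's backwards add up to an exchange, whose energy is the nitro member's reaction energy less the ethoxy member's. As the medium changes, the ethoxy member's reaction energy shifts by -1.6 kcal/mol, the nitro member's by -1.7 kcal/mol; with its sign, the difference is +3.0 kcal/mol before and +2.9 kcal/mol after the change, 0.1 kcal/mol apart. In this class, where 178 pairs of 132 reactions are counted, the median sizes are 0.7 kcal/mol for the shift of a reaction energy and 0.2 kcal/mol for the change of a difference; in eight pairs out of ten the change stays at 0.5 kcal/mol or less; of 67 pairs with a lower member in the gas phase, that member is still the lower in the conductor-like model of toluene in 53, the other one in none, and the call is too close in 14; that count includes this pair. Given a further pair from this class, the difference in the conductor-like model of toluene can be put equal to the one in the gas phase, a rule that is off by 0.5 kcal/mol or less eight times out of ten; the ranking is kept in 53 of 67 ranked pairs; the 0.2 kcal/mol of a difference compares with 0.7 kcal/mol for a reaction energy on its own: at least double; the 0.5 kcal/mol reflects how the differences scatter, not how accurate the continuum model is. In this pair the difference changes by 0.1 kcal/mol, within the rule's 0.5 kcal/mol; the ethoxy member stays the lower member, in the gas phase and in the conductor-like model of toluene.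

How often such an estimate holds was counted on some computed cases of the class; for further cases it may hold less often.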